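The bonds to be made and broken can be read from the reaction as drawn, `C/[N:6]=[C:9](\C(F)(F)F)[O:5][c:4]1ccc(-c2ccoc2)cc1>>C[N:6]([C:9](C(F)(F)F)=[O:5])[c:4]1ccc(-c2ccoc2)cc1`: C4-N6 is new on the product side, and C4-O5 is gone. The step drawn here, read from left to right, is a Chapman rearrangement. The reactant is an imidate. Its carbon C9 has three partners: the trifluoromethyl group, O5 by a single bond and N6 by a double bond. N6 bears a methyl group as its one further substituent. O5 links C9 to C4, a carbon of a benzene ring. The ring carbon opposite C4 bears a furan ring. That furan is a five-membered ring of four carbons and one oxygen, attached through a carbon with no bond to the ring oxygen. The product is an amide, in which N6 is bonded to three partners: the methyl group, C9 and the ring carbon C4. C9 is now the carbonyl carbon and bears the trifluoromethyl group, and O5 is the carbonyl oxygen, with C9 as its one partner. In the same step, O5-C9 rises to a double bond and C9-N6 drops to a single bond. The atoms O5, C9 and N6 form a chain of three atoms on both sides of the step, and C4 passes from O5 at one end of that chain to N6 at the other. Neither side carries a formal charge. The energies are electronic, in the gas phase; each reaction energy is taken between the reactant and the product, each at its lowest located minimum; both levels are run on one set of geometries, from B3LYP-D3(BJ)/def2-SVP. This step's reaction energy reads -19.9 kcal/mol at M06-2X/def2-TZVP and -21.6 kcal/mol at ωB97M-V/def2-TZVP; the shift is -1.7 kcal/mol. Among the 151 steps counted for this class, shifts run from -1.7 kcal/mol to -0.7 kcal/mol in eight cases of ten, with a median of -1.2 kcal/mol; among those counted, this step lies at the lower end of that span. On a further step of the class, take 1.2 kcal/mol off the value at M06-2X/def2-TZVP, and the result estimates its reaction energy at ωB97M-V/def2-TZVP, allowing 0.5 kcal/mol, as far as that span reaches from the median; the margin is on the shift between the two levels alone, not on how accurate either level is. For this step the rule yields -19.9 kcal/mol less 1.2 kcal/mol, that is -21.1 kcal/mol; the calculation at ωB97M-V/def2-TZVP has -21.6 kcal/mol; 0.5 kcal/mol apart, inside the margin.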